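`O=[C:1]=[CH:8]Br.C1COC(C[CH:2]=[O:7])O1`

Bromine and one hydrogen sit on C8 of the ketene, right next to C1, while a hydrogen and a methylene group sit on C2 of the aldehyde, and that methylene is joined to the acetal carbon of a dioxolane ring. The step as drawn is `O=[C:1]=[CH:8]Br.C1COC(C[CH:2]=[O:7])O1>>O=[C:1]1[C@@H:8](Br)[C@@H:2](CC2OCCO2)[O:7]1`. As drawn, from left to right, this step is a [2+2] cycloaddition of a ketene with a carbonyl compound to a beta-lactone. In the ketene, C1 stands between its oxygen and C8, with a double bond to each. The aldehyde has its reacting double bond between C2 and O7. Its acetal ring has five members: two oxygens, two methylene carbons and the acetal carbon, which bears the side chain. On the right stands one molecule, with a four-membered ring of three carbons and one oxygen. Two bonds form and none breaks. The new bond C8-C2 joins the two carbon partners, and the new bond C1-O7 joins the ketene's central carbon to the aldehyde's oxygen. C8-C1 drops to a single bond, and C2-O7 drops to a single bond. C1 is the carbonyl carbon of the ring, with its outer oxygen double-bonded to it. The bromine on C8 and the side chain on C2 stand on neighbouring ring carbons, and both C8 and C2 are drawn as stereocentres. Both levels are run on one set of geometries, from B3LYP-D3(BJ)/def2-SVP; by reaction energy is meant the difference between the separate, relaxed molecules of the two sides; the energies are electronic, in the gas phase. This step's reaction energy is -30.9 kcal/mol at B3LYP/def2-SVP and -37.1 kcal/mol at B3LYP-D3(BJ)/def2-SVP; the shift is -6.2 kcal/mol. Over 383 counted steps of this class, the median shift is -5.6 kcal/mol, with eight of ten between -7.2 kcal/mol and -4.3 kcal/mol; this step, one of those counted, lies inside that span. As to a further step of the class, the estimate of the reaction energy at B3LYP-D3(BJ)/def2-SVP is the value at B3LYP/def2-SVP less 5.6 kcal/mol, give or take 1.6 kcal/mol, as far as that span reaches from the median; such a margin covers the move from one level to the other and says nothing of the error left at the second. Applied to this step, the rule turns -30.9 kcal/mol into -36.5 kcal/mol (less 5.6 kcal/mol); at B3LYP-D3(BJ)/def2-SVP the calculation gives -37.1 kcal/mol; the difference, 0.6 kcal/mol, is inside the margin.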